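Notes to self on this cycloaddition-type step, so I can pick it up cold later. In `COC(=O)[c:6]1o[cH:3][cH:4][cH:8]1` the ester group sits on C6. The ring oxygen links C6 to C3, and C3 carries only a hydrogen. In `CC(=O)OC[CH:1]=[O:2]` the aldehyde carbon C1 carries a hydrogen and the acetoxymethyl group, and O2 is its doubly bonded oxygen. The step as drawn: `COC(=O)[c:6]1o[cH:3][cH:4][cH:8]1.CC(=O)OC[CH:1]=[O:2]>>COC(=O)[C@@:6]12O[C@@H:3]([CH:4]=[CH:8]1)[C@@H:1](COC(C)=O)[O:2]2`.

As drawn, from left to right, this step is a hetero-Diels-Alder reaction of a diene with a heterodienophile.

Reading the drawing, two bonds form: C3-C1 and C6-O2. So the oxygen ends up on the ester-bearing carbon, and the aldehyde carbon ends up on the ring carbon with the hydrogen. C1-O2 drops to a single bond. C3-C4 and C8-C6 drop to single bonds, and C4-C8 rises to a double bond.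

The saddle point and the minima on both sides were optimised at B3LYP-D3(BJ)/def2-SVP, and every other level here is a single point on those structures. At the saddle point the reacting atoms form a ring of six atoms, endo with acetoxymethyl as the reference group. How high is the barrier at the level of the optimisation? What do the other levels give for this one saddle point, and how far does each stand from that value?

Unless something else is named, an energy here is an electronic energy at B3LYP-D3(BJ)/def2-SVP in the gas phase and a barrier is counted from the separated molecules. The calculation finds a barrier of 23.1 kcal/mol at B3LYP-D3(BJ)/def2-SVP in the gas phase, in electronic energy, above the separated molecules. A single point brings a barrier of 29.3 kcal/mol at B3LYP/6-31G(d)//B3LYP-D3(BJ)/def2-SVP in the gas phase, in electronic energy, above the separated molecules. Another single point brings a barrier of 22.5 kcal/mol at M06-2X/6-31G(d)//B3LYP-D3(BJ)/def2-SVP in the gas phase, in electronic energy, above the separated molecules.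

Now the two ends of the path. The product side comes in with a 9.3 kcal/mol reaction energy at B3LYP-D3(BJ)/def2-SVP in the gas phase, in electronic energy, between the separate, relaxed molecules of the two sides. Next stands a 15.1 kcal/mol reaction energy at B3LYP/6-31G(d)//B3LYP-D3(BJ)/def2-SVP in the gas phase, in electronic energy, between the separate, relaxed molecules of the two sides. Then comes a 1.1 kcal/mol reaction energy at M06-2X/6-31G(d)//B3LYP-D3(BJ)/def2-SVP in the gas phase, in electronic energy, between the separate, relaxed molecules of the two sides.

Back to the barrier, and how far apart the levels stand for this saddle point. With B3LYP-D3(BJ)/def2-SVP as the reference, B3LYP/6-31G(d)//B3LYP-D3(BJ)/def2-SVP gives a barrier, counted from the separated molecules, that is 6.2 kcal/mol higher, in electronic energy in the gas phase. For the remaining single point, with B3LYP-D3(BJ)/def2-SVP as the reference, M06-2X/6-31G(d)//B3LYP-D3(BJ)/def2-SVP moves the barrier, counted from the separated molecules, by no more than 0.6 kcal/mol, in electronic energy in the gas phase: the two values count as about the same.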